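Which groups sit on or next to the reacting atoms in `Brc1ccc([CH2:1][OH:7])cc1.C[CH:6]=[O:3]>>Brc1ccc([CH:1]=[O:7])cc1.C[CH2:6][OH:3]`?

As drawn, from left to right, this step is an uncatalysed transfer of two hydrogens from an alcohol to a carbonyl group.

The molecule on the left is para-bromobenzyl alcohol. Its reacting carbon, C1, is a methylene carbon: it bears H1, a second hydrogen, the hydroxyl oxygen O7 and a benzene ring. The ring carries a bromine atom para to C1, and O7 bears H7. The partner is acetaldehyde. Its carbonyl carbon C6 bears a methyl group and one hydrogen, and it is double-bonded to O3, which bears nothing else.

Which hydrogens change places, and where do they go? One is H1, on carbon. The H1-C1 bond breaks and the H1-C6 bond forms, taking this hydrogen from one carbon to another. The other is H7, on oxygen. The O7-H7 bond breaks and the H7-O3 bond forms, taking this hydrogen from one oxygen to another. Two bonds break and two bonds form.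

What becomes of the two carbon-oxygen bonds? C1-O7 rises to a double bond. C6-O3 drops to a single bond.

Which parts stay as drawn? The second hydrogen on C1, the ring with its bromine, and the methyl group and original hydrogen on C6 appear unchanged on both sides of the arrow.

What stands on the right? One product is para-bromobenzaldehyde, in which C1 now bears one hydrogen and a double-bonded O7. The other is ethanol, in which C6 now bears two hydrogens and O3 is a hydroxyl oxygen.

On geometries from B3LYP-D3(BJ)/def2-SVP throughout: electronic energies in the gas phase, with barriers from the separated molecules. This step's barrier is 17.4 kcal/mol at B3LYP-D3(BJ)/def2-SVP and 26.7 kcal/mol at ωB97M-V/def2-TZVP: it moves by +9.3 kcal/mol. Of its class 75 steps are computed alike: for them that move has a median of +9.1 kcal/mol, and eight of ten lie between +8.6 kcal/mol and +9.8 kcal/mol: this step lies inside that span. A next step of this class computed alike: its barrier at B3LYP-D3(BJ)/def2-SVP plus the class's median, give or take 0.7 kcal/mol, is what to expect at ωB97M-V/def2-TZVP: it held in eight of ten or more of these steps. For this step too the sum came within the allowance: 26.5 kcal/mol, 0.2 kcal/mol from its barrier at ωB97M-V/def2-TZVP; without the median added the miss is 9.3 kcal/mol; this step is itself among the 75 steps counted.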